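Five atoms make up the ring in which the bonds change in `CCOC(=O)[C:9]#[N+:3][O-:6].Fc1cc(F)cc([C:4]#[N:2])c1>>CCOC(=O)[c:9]1[n:3][o:6][c:4](-c2cc(F)cc(F)c2)[n:2]1`: C9, N3 and O6 come from one partner, C4 and N2 from the other. As drawn, from left to right, this step is a 1,3-dipolar cycloaddition of a nitrile oxide to a cyano group. In `CCOC(=O)[C:9]#[N+:3][O-:6]` the ethyl ester group stands on C9, and C9 is triple-bonded to N3. N3 carries the formal positive charge and O6, bonded to N3, the formal negative one. In `[N:2]#[C:4]c1cc(F)cc(F)c1` the triple bond joins C4 and N2, and N2 has no other neighbour. C4 bears a benzene ring with two fluorine atoms, and one ring carbon separates each fluorine-bearing carbon from the carbon bonded to C4. In `CCOC(=O)[c:9]1[n:3][o:6][c:4](-c2cc(F)cc(F)c2)[n:2]1` the five atoms are closed into one ring, with O6 bonded to N3 and C4, and N2 bonded to C9 and C4. The ester group stays on C9 and the fluorinated ring stays on C4. Two bonds form, C9-N2 and O6-C4, and each joins an atom of one partner to an atom of the other. C9-N3 and N2-C4, the triple bonds of the two partners, both lie in the new ring, and so does N3-O6.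

Three matters stay open once the structures are drawn: the height of the barrier, the place of the transition state on the path, and the order in which the new bonds change. What follows is electronic energy at B3LYP-D3(BJ)/def2-SVP in the gas phase, with each barrier counted from the complex of the two partners, wherever nothing else is named. The bond orders are of Wiberg's kind, in the IAO basis and the charges are IAO charges. The atoms to look at are C9 with N2, and O6 with C4. 2% into the stretch of the path in which the bonds change, the electronic energy at B3LYP-D3(BJ)/def2-SVP in the gas phase stands at 12.5 kcal/mol above the complex of the two partners; C9-N2 is 2.33 Å long (bond order 0.08), O6-C4 is 2.65 Å long (0.05).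

How high is the barrier? The calculation gives a barrier of 17.5 kcal/mol at B3LYP-D3(BJ)/def2-SVP in the gas phase, in electronic energy, above the complex of the two partners. Beside it stands a barrier of 19.6 kcal/mol at ωB97M-V/def2-TZVP//B3LYP-D3(BJ)/def2-SVP in the gas phase, in electronic energy, above the complex of the two partners.

Where on the path does the transition state lie? 28% of the stretch of the path in which the bonds change lies before the transition state. At the transition state the two forming bonds stand, on average, at 21% of their change in bond order; under 40% counts as early and over 60% as late, so it is early; the per cent of the stretch measures something else, the place on the way.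

Do C9-N2 and O6-C4 change together, or one after the other? Along the path O6-C4 lags behind C9-N2. C9-N2 has made half of its change by 42% of the stretch of the path in which the bonds change, and O6-C4 has made half of its change by 68% of that stretch. The path runs in one stage.

What lengths and bond orders do C9-N2 and O6-C4 reach towards the close of the stretch? 97% into the stretch of the path in which the bonds change, the electronic energy at B3LYP-D3(BJ)/def2-SVP in the gas phase stands at 34.5 kcal/mol below the complex of the two partners; C9-N2 is 1.40 Å long (bond order 1.19), O6-C4 is 1.47 Å long (1.01). The point at 97% of that stretch is not the path's end: its energy stands 14.4 kcal/mol above the minimum at the product end of the path. The step has a reaction energy of -48.9 kcal/mol at B3LYP-D3(BJ)/def2-SVP in the gas phase, in electronic energy, between the minima at the two ends of the path.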